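Bonds to make and break, read off `COc1cccc([C@H:7]([CH:1]=[CH2:5])[O:9][C:8](C(Cl)(Cl)Cl)=[NH:2])c1>>COc1cccc(/[CH:7]=[CH:1]/[CH2:5][NH:2][C:8](C(Cl)(Cl)Cl)=[O:9])c1`: N2-C5 forms and O9-C7 breaks. The step drawn here, read from left to right, is a [3,3]-sigmatropic rearrangement of an allylic imidate to an amide (the Overman type).

Note to self, start with the reactant. It is an open chain hung on one stereocentre, C7. C7 carries a hydrogen, a benzene ring, the vinyl group made of C1 and C5, and O9. The benzene ring has a methoxy group meta to C7. O9 links C7 to C8, the imidate carbon. C8 bears the trichloromethyl group and a double bond to N2, and N2 carries one hydrogen. C5 is the terminal methylene of the vinyl group. So the chain runs N2, C8, O9, C7, C1, C5, with N2 and C5 as its two ends, and those ends are the atoms that get joined.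

Besides the two bonds named at the top, four bonds change order. C8-O9 rises to a double bond and N2-C8 drops to a single bond. C7-C1 rises to a double bond and C1-C5 drops to a single bond. At the saddle point the six reacting atoms form a ring, a chair. None of the bonds of the benzene ring, the methoxy group or the trichloromethyl group changes.

New in the product: an amide, with O9 now a carbonyl oxygen on C8 and N2 bearing C5, C8 and one hydrogen. C7 has lost its stereocentre and is an alkene carbon, drawn trans, with the benzene ring on C7 and C5 on C1.

Geometries from B3LYP-D3(BJ)/def2-SVP; on them electronic energies in the gas phase, barriers from the reactant at its lowest located minimum. -1.6 kcal/mol: by so much this step's barrier moves from M06-2X/def2-TZVP, 35.1 kcal/mol, to ωB97M-V/def2-TZVP, 33.5 kcal/mol. Eight of ten of the 122 steps of its class computed alike show a move between -3.0 kcal/mol and -1.3 kcal/mol, with a median of -2.0 kcal/mol: this step lies inside that span. Add the class's median to a barrier at M06-2X/def2-TZVP: in eight of ten or more of these steps the sum lay within 1.0 kcal/mol of the barrier at ωB97M-V/def2-TZVP; on a next step of the class allow for as much. On this step itself 35.1 kcal/mol with the median added gives 33.1 kcal/mol, 0.4 kcal/mol from the 33.5 kcal/mol at ωB97M-V/def2-TZVP: within that allowance; without the median added the miss is 1.6 kcal/mol; this step is itself among the 122 steps counted.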